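Which bonds change in `O=[S@:1]1[O:5][CH2:3][CH:2]=[CH:4][C@H:6]1c1cccc(Cl)c1>>O=[S:1]=[O:5].Clc1cccc(/[CH:6]=[CH:4]/[CH:2]=[CH2:3])c1`, and how high is the barrier of this step?

The bonds change in a ring of six atoms: at the saddle point the reacting atoms S1, O5, C3, C2, C4 and C6 form it, endo in shape. As drawn, from left to right, this step is a retro-hetero-Diels-Alder loss of sulfur dioxide from a sultine to a diene. In the reactant, C2 and C4 share the one carbon-carbon double bond of the drawn ring. S1 is a stereocentre and bears a doubly bonded oxygen outside the ring, besides its bonds to O5 and C6. C3 is a methylene carbon bonded to O5. C6 is a second stereocentre, bearing one hydrogen and a phenyl ring with chlorine at its meta position. Two bonds break: C6-S1 and C3-O5. C4-C2 drops to a single bond. C2-C3, C6-C4 and O5-S1 each rises to a double bond. The products are two molecules. In sulfur dioxide, S1 bears two doubly bonded oxygens, O5 among them. The other product is a diene, with C3 as its terminal methylene, the chlorophenyl ring on C6, and a trans arrangement at the new C6-C4 double bond.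

Both barriers count from the reactant at its lowest located minimum, at B3LYP-D3(BJ)/def2-SVP, with geometries and harmonic frequencies of that level, as an ideal gas at 298.15 K and 1 atm; in this class one molecule passes through the saddle point. A Gibbs free energy of activation adds to the electronic barrier the changes in zero-point energy, thermal enthalpy and, times minus the temperature, entropy. In free energy the barrier of this step reads 16.1 kcal/mol, in electronic energy 18.3 kcal/mol: they differ by the correction, -2.2 kcal/mol. The entropy term alone comes to -0.7 kcal/mol: a single molecule keeps its translation and nearly all its rotation on the way to the saddle point. 324 steps of the class are counted: their median correction is -1.9 kcal/mol, and four of five run from -2.3 kcal/mol to -1.2 kcal/mol; this step's correction lies inside that range. Taking 1.9 kcal/mol off the electronic barrier of each of these steps gave the one in free energy to within 0.7 kcal/mol in at least four cases in five: the margin to keep. Applied here the rule yields 16.4 kcal/mol, the calculation 16.1 kcal/mol; that leaves 0.3 kcal/mol, which is inside the margin.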